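How far does the barrier of this step move between two kinds of calculation, and what should I allow for on the next step of its class?

Start with the groups on and next to the reacting atoms, all of which can be read off the reaction as drawn: `C/[N+:9]([O-:1])=[CH:7]/c1ccccc1F.FC(F)(F)[C:2]#[CH:8]>>C[N:9]1[O:1][C:2](C(F)(F)F)=[CH:8][C@H:7]1c1ccccc1F`. As drawn, from left to right, this step is a 1,3-dipolar cycloaddition of a nitrone to an alkyne.

Take the nitrone. N9 carries a methyl group and a formal positive charge, and O1, bonded to N9, carries a formal negative charge. C7 is double-bonded to N9 and bears one hydrogen and a phenyl ring. That ring has a fluorine on the ring carbon next to its point of attachment to C7. So the nitrone presents a three-atom unit, O1, N9 and C7, with oxygen at one end and the aryl-bearing carbon at the other.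

Now the alkyne. C2 and C8 are joined by a triple bond; C2 bears a trifluoromethyl group and C8 bears one hydrogen.

Two bonds form. The new bond C7-C8 links the aryl-bearing carbon to the alkyne carbon with the hydrogen, and the new bond O1-C2 links the oxygen to the alkyne carbon with the trifluoromethyl group. C7-N9 drops to a single bond. C8-C2, a triple bond as drawn, is a double bond in the product.

The product has a new five-membered ring of N9, O1, C2, C8 and C7 and no formal charges. C7 is now a stereocentre, drawn as one enantiomer, and bears its hydrogen and its aryl group.

Barriers from the separated molecules, in electronic energy, in the gas phase, on geometries optimised at B3LYP-D3(BJ)/def2-SVP. This step's barrier is 6.8 kcal/mol at B3LYP-D3(BJ)/def2-SVP and 10.6 kcal/mol at ωB97M-V/def2-TZVP: it moves by +3.8 kcal/mol. The class's own record, 194 steps computed alike: a median move of +4.8 kcal/mol, eight of ten from +3.5 kcal/mol to +5.6 kcal/mol: this step lies inside that span. Add the class's median to a barrier at B3LYP-D3(BJ)/def2-SVP: in eight of ten or more of these steps the sum lay within 1.3 kcal/mol of the barrier at ωB97M-V/def2-TZVP; on a next step of the class allow for as much. This step's own sum, 11.6 kcal/mol, misses its barrier at ωB97M-V/def2-TZVP by 1.0 kcal/mol: within the allowance.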